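Groups at the reacting atoms, straight off the drawing: `CO[B:7](OC)[CH2:9]/[CH:2]=[CH:4]/Cl.c1csc([CH:5]=[O:1])c1>>CO[B:7](OC)[O:1][C@H:5](c1cccs1)[C@H:4](Cl)[CH:2]=[CH2:9]`. As drawn, from left to right, this step is an allylboration of an aldehyde. On the left, `CO[B:7](OC)[CH2:9]/[CH:2]=[CH:4]/Cl` has B7 carrying two methoxy groups and C9, a methylene carbon. C9 is joined to C2, and C2 is double-bonded to C4, which bears the chlorine and one hydrogen; the chlorine and C9 are drawn trans across that double bond. Its partner is `c1csc([CH:5]=[O:1])c1`, the aldehyde: C5 is double-bonded to O1 and bears one hydrogen and a thiophene ring, joined through the ring carbon next to sulfur. On the right stands a single molecule, `CO[B:7](OC)[O:1][C@H:5](c1cccs1)[C@H:4](Cl)[CH:2]=[CH2:9]`. Now the bond changes, read by comparing the two sides. Two bonds are new: C4-C5 forms and B7-O1 forms. C9-B7 breaks. Inside the old allyl chain, C4-C2 drops to a single bond and C2-C9 rises to a double bond, and in the old aldehyde O1-C5 drops to a single bond. What sits where on the right: B7 has three oxygens on it, with O1 as the new one. C9 is now the methylene end of a vinyl group on C4. C4 carries that vinyl group, the chlorine, one hydrogen and C5. C5 carries O1, the thiophene ring, one hydrogen and C4. Both C4 and C5 are stereocentres in the product, each drawn with a defined configuration. Only the level of the energy changes: the geometries are those of B3LYP-D3(BJ)/def2-SVP; each reaction energy is taken between the separate, relaxed molecules of the two sides; all energies are electronic energies in the gas phase. At B3LYP-D3(BJ)/def2-SVP this step's reaction energy is -41.0 kcal/mol; at B3LYP-D3(BJ)/def2-TZVP it is -34.7 kcal/mol; that is a shift of +6.3 kcal/mol. Among the 98 steps counted for this class, shifts run from +5.1 kcal/mol to +6.9 kcal/mol in eight cases of ten, with a median of +6.1 kcal/mol; among those counted, this step lies inside that span. For a further step of this class, the estimate of the reaction energy at B3LYP-D3(BJ)/def2-TZVP is the value at B3LYP-D3(BJ)/def2-SVP plus 6.1 kcal/mol, allowing 1.0 kcal/mol, that span's farthest reach from its median; the margin tells how well the one level can stand in for the other in this class, not how accurate either is. Worked on this step, -41.0 kcal/mol plus 6.1 kcal/mol makes -34.9 kcal/mol; at B3LYP-D3(BJ)/def2-TZVP the calculation gives -34.7 kcal/mol; 0.2 kcal/mol apart, inside the margin.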